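`[H]/N=[CH:5]/[C@@H:4](C)[C@@H:8](C)[N:3](C)O`

Which of N3-C5, C4-C5 and C8-N3 have to be made, and which have to be broken? You can read that off the reaction as drawn: `[H]/N=[CH:5]/[C@@H:4](C)[C@@H:8](C)[N:3](C)O>>C/[CH:4]=[CH:8]\C.[H]/N=[CH:5]/[N:3](C)O`. The bonds that change in this step: a carbon-nitrogen bond forms, a carbon-carbon bond breaks, a carbon-nitrogen bond breaks and a carbon-carbon single bond becomes a double bond; the members of its class, steps that start from one molecule, drawn from two public data sets and recomputed here, share this pattern. Of a structure only the changing bonds, and which of them have an atom in common, decide on membership; 10 non-hydrogen atoms is the largest member's size.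

What are you starting from? The reactant `[H]/N=[CH:5]/[C@@H:4](C)[C@@H:8](C)[N:3](C)O` is an open chain with an imine at one end and a hydroxylamine nitrogen at the other. C5 is the imine carbon: it carries one hydrogen and a double bond to an unlabelled nitrogen, which bears a hydrogen of its own. C4 carries C5, a methyl group and a hydrogen. C8 carries N3, a methyl group and a hydrogen. Both C4 and C8 are stereocentres in the drawing. N3 carries C8, a methyl group and a hydroxy group.

What happens to the chain? N3-C5 forms, C4-C5 breaks and C8-N3 breaks, and the chain comes apart into two molecules. At the saddle point the reacting atoms C4, C5, N3 and C8 form a ring of four atoms. What is new on the product side? In the butene `C/[CH:4]=[CH:8]\C`, C8-C4 rises to a double bond, and C4 and C8 each bear one methyl group and one hydrogen. In `[H]/N=[CH:5]/[N:3](C)O`, the new N3-C5 bond puts N3 on the imine carbon, where C4 stood.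

Gas phase, electronic energies, barriers from the minimum at the reactant end of the path; the geometries come from B3LYP-D3(BJ)/def2-SVP. -1.2 kcal/mol: by so much this step's barrier moves from B3LYP/def2-SVP, 65.8 kcal/mol, to B3LYP-D3(BJ)/def2-SVP, 64.6 kcal/mol. Its class, 419 steps computed alike, has a median of -0.5 kcal/mol for that change, with eight of ten from -1.5 kcal/mol to +0.1 kcal/mol: this step lies inside that span. In the median the class hardly moves, by -0.5 kcal/mol: what matters is the allowance; the barrier at B3LYP-D3(BJ)/def2-SVP of a next step computed alike is estimated by its barrier at B3LYP/def2-SVP with the class's median added, give or take 1.0 kcal/mol: in the class itself that held for eight of ten or more of the steps. Two distances for this step: 1.2 kcal/mol between its barriers at B3LYP/def2-SVP and at B3LYP-D3(BJ)/def2-SVP as they stand, 0.7 kcal/mol once the median is added (65.3 kcal/mol): the latter is within the allowance. The 419 steps counted include this step.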